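Student: How high is the barrier when `C/[C:5]([CH:1]=[C:6]=O)=[N:9]\N` closes to `CC1=CC(=O)N1N`, and what does the transition state look like?

Tutor: Let us begin where a forecaster began who saw only the structures. The forecaster thought of the step as a nitrogen lone pair adding to the middle carbon of the ketene within one molecule. It reasoned that C6 should be strongly electrophilic, and that the oxygen on it could take up the charge that develops. It reasoned that the amino group on N9 should make that nitrogen a stronger nucleophile. The forecaster assumed that the two ends would already lie close to each other in the reactant, so that getting them into place should cost next to nothing. Against this, the forecaster argued that building a four-membered ring should keep the closure from being easy. It judged that the all-carbon relatives of this closure would set the scale, and that the nitrogen should bring the barrier somewhat below theirs. For the geometry, the forecaster pictured a ketene that would be bending while the ring would still be open. It expected the new bond to be partly made, and it guessed a transition state in the middle of the path.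

Now read the drawn structures yourself. In `C/[C:5](=[N:9]\N)[CH:1]=[C:6]=O` the atoms N9, C5, C1 and C6 form a chain, and in `C[C:5]1=[CH:1][C:6](=O)[N:9]1N` they are the four members of the ring. N9-C6 forms. C1-C6 drops to a single bond, C5-C1 rises to a double bond, and C5-N9 drops to a single bond. The methyl group stays on C5 and the amino group stays on N9.

What does the calculation say about the way these four changes happen? Here along the path the bonds change in one stage. A word on the quantities that come next: the bond orders are of Wiberg's kind, in the IAO basis and the charges are IAO charges, at B3LYP-D3(BJ)/def2-SVP. The saddle point shows N9-C6 measuring 1.89 Å at the transition state and a bond order of 0.48 for N9-C6. On that scale, N9-C6 has made 51% of its change in bond order. Around the ring the calculation gives a bond order of 1.30 for C1-C6, a bond order of 1.31 for C5-C1 and a bond order of 1.40 for C5-N9. When the ring is closed, the calculation gives N9-C6 measuring 1.49 Å at the product end of the path. For the two atoms that join, the calculation finds a charge of 0.46 e on C6 at the reactant end of the path and a charge of -0.22 e on N9. The same two atoms carry a charge of 0.43 e on C6 at the transition state and a charge of -0.22 e on N9.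

Only now do we need energies, and their convention comes with them: the level is ωB97M-V/def2-TZVP//B3LYP-D3(BJ)/def2-SVP in the gas phase and the energies are given in electronic energy, unless something else is named; a barrier is counted from the minimum at the reactant end of the path. The climb comes out of the calculation as a barrier of 17.0 kcal/mol in electronic energy above the minimum at the reactant end of the path at ωB97M-V/def2-TZVP//B3LYP-D3(BJ)/def2-SVP in the gas phase. For the whole step the calculation gives a reaction energy of 6.6 kcal/mol in electronic energy between the minima at the two ends of the path at ωB97M-V/def2-TZVP//B3LYP-D3(BJ)/def2-SVP in the gas phase.

That leaves the three guesses. On the height of the climb, the blind forecast of 21.0 kcal/mol for the barrier in electronic energy above the minimum at the reactant end of the path at ωB97M-V/def2-TZVP//B3LYP-D3(BJ)/def2-SVP in the gas phase came out 4.0 kcal/mol too high. On the new bond, the blind forecast of 1.98 Å for N9-C6 at the transition state came out 0.09 Å too long, which counts as a hit. On where the saddle point sits, the blind forecast that the transition state would be central holds: this is a central transition state.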